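Two bonds are at stake in `C[N:4]([SiH3:8])[CH:9]=[O:6]>>C/[N:4]=[CH:9]/[O:6][SiH3:8]`: Si8-O6 has to form and Si8-N4 has to break. As drawn, from left to right, this step is a 1,3-shift of a silyl group from nitrogen to oxygen. As drawn, N4-C9 rises to a double bond and C9-O6 drops to a single bond. The methyl group stays on N4 and the hydrogen stays on C9 from left to right.

Before any number can be trusted, a sceptic has to ask what it is a number of. What does the height of this step mean? Counted from which structure of the reactant, in which kind of energy, by which method, in which surroundings? And when one of those choices changes, does the height stay where it is?

The convention has to be fixed at the outset: energies are given in electronic energy at ωB97M-V/def2-TZVP//B3LYP-D3(BJ)/def2-SVP in the gas phase, unless something else is named, and a barrier is counted from the reactant at its lowest located minimum. For the passage of the silyl group from N4 to O6, the calculation gives a barrier in electronic energy above the reactant at its lowest located minimum at ωB97M-V/def2-TZVP//B3LYP-D3(BJ)/def2-SVP in the gas phase that comes to 13.9 kcal/mol.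

Bare electronic energy leaves the vibrations of the molecule out, so what happens once they are counted? With zero-point energy included, the step shows a barrier in electronic energy with zero-point energy above the reactant at its lowest located minimum at ωB97M-V/def2-TZVP//B3LYP-D3(BJ)/def2-SVP in the gas phase that comes to 13.6 kcal/mol. What about heat? The enthalpy of activation is the heat taken up at constant pressure in passing from the reactant to the saddle point. Here the step has a barrier in enthalpy above the reactant at its lowest located minimum at ωB97M-V/def2-TZVP//B3LYP-D3(BJ)/def2-SVP in the gas phase that comes to 13.2 kcal/mol. Going from electronic energy to enthalpy at B3LYP-D3(BJ)/def2-SVP in the gas phase moves the barrier, counted from the reactant at its lowest located minimum, by 0.7 kcal/mol, which counts as about the same.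

Does free energy tell another tale? The harmonic treatment brings a barrier in free energy (harmonic, 1 atm) above the reactant at its lowest located minimum at ωB97M-V/def2-TZVP//B3LYP-D3(BJ)/def2-SVP in the gas phase that comes to 14.0 kcal/mol. What happens if the low modes are handled differently? That treatment brings a barrier in free energy (low modes after Grimme, 1 atm) above the reactant at its lowest located minimum at ωB97M-V/def2-TZVP//B3LYP-D3(BJ)/def2-SVP in the gas phase that comes to 14.1 kcal/mol. And what does a change of standard state do to each? The harmonic treatment now yields a barrier in free energy (harmonic, 1 M) above the reactant at its lowest located minimum at ωB97M-V/def2-TZVP//B3LYP-D3(BJ)/def2-SVP in the gas phase that comes to 14.0 kcal/mol. The treatment of the low modes yields a barrier in free energy (low modes after Grimme, 1 M) above the reactant at its lowest located minimum at ωB97M-V/def2-TZVP//B3LYP-D3(BJ)/def2-SVP in the gas phase that comes to 14.1 kcal/mol.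

Does the height depend on the choice of method? Hold the geometries fixed and ask only that. Keeping the structures of the saddle point and of the minima on both sides as B3LYP-D3(BJ)/def2-SVP gave them, the barrier in electronic energy above the reactant at its lowest located minimum in the gas phase is 16.5 kcal/mol at B3LYP-D3(BJ)/def2-SVP, 14.7 kcal/mol at B3LYP/6-31G(d), 15.1 kcal/mol at M06-2X/6-31G(d), 16.5 kcal/mol at ωB97X-D/def2-SVP and 13.9 kcal/mol at ωB97M-V/def2-TZVP. Each alternative then has to be set against the level that made the geometries. Take the first: going from B3LYP-D3(BJ)/def2-SVP to B3LYP/6-31G(d)//B3LYP-D3(BJ)/def2-SVP, in electronic energy in the gas phase, lowers the barrier, counted from the reactant at its lowest located minimum, by 1.8 kcal/mol. Take the second: going from B3LYP-D3(BJ)/def2-SVP to M06-2X/6-31G(d)//B3LYP-D3(BJ)/def2-SVP, in electronic energy in the gas phase, lowers the barrier, counted from the reactant at its lowest located minimum, by 1.4 kcal/mol. Take the third: going from B3LYP-D3(BJ)/def2-SVP to ωB97X-D/def2-SVP//B3LYP-D3(BJ)/def2-SVP, in electronic energy in the gas phase, moves the barrier, counted from the reactant at its lowest located minimum, by 0.0 kcal/mol, which counts as about the same.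

One question is left: what do the surroundings do to the height? The calculation tried two continuum models in each of two solvents. Going from the gas phase to a conductor-like polarizable continuum model of acetonitrile at B3LYP-D3(BJ)/def2-SVP, in electronic energy, moves the barrier, counted from the reactant at its lowest located minimum, by 0.3 kcal/mol, which counts as about the same. Going from the gas phase to the SMD (solvation model based on density) continuum model of acetonitrile at B3LYP-D3(BJ)/def2-SVP, in electronic energy, moves the barrier, counted from the reactant at its lowest located minimum, by 0.2 kcal/mol, which counts as about the same. Going from the gas phase to a conductor-like polarizable continuum model of toluene at B3LYP-D3(BJ)/def2-SVP, in electronic energy, moves the barrier, counted from the reactant at its lowest located minimum, by 0.1 kcal/mol, which counts as about the same. Going from the gas phase to the SMD (solvation model based on density) continuum model of toluene at B3LYP-D3(BJ)/def2-SVP, in electronic energy, moves the barrier, counted from the reactant at its lowest located minimum, by 0.0 kcal/mol, which counts as about the same.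

Where does the step lead, once the silyl group is bonded to O6? The product is `C/N=C/O[SiH3]`. The step ends with a reaction energy of 5.0 kcal/mol in electronic energy between the minima at the two ends of the path at B3LYP-D3(BJ)/def2-SVP in the gas phase. The same step has a reaction energy of 2.6 kcal/mol in electronic energy between the minima at the two ends of the path at ωB97M-V/def2-TZVP//B3LYP-D3(BJ)/def2-SVP in the gas phase.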